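In `CC(=O)[C:1]#[N+:5][O-:8].c1coc([C:3]#[N:2])n1>>CC(=O)[c:1]1[n:5][o:8][c:3](-c2ncco2)[n:2]1`, an acetyl group sits on C1 and an oxazole ring sits on C3. As drawn, from left to right, this step is a 1,3-dipolar cycloaddition of a nitrile oxide to a cyano group. The molecule `CC(=O)[C:1]#[N+:5][O-:8]` holds the chain of atoms C1, N5 and O8, in which C1-N5 is drawn as a triple bond, N5 bears a formal positive charge and O8 bears a formal negative charge. The carbonyl carbon of the acetyl group is bonded directly to C1. The second molecule, `[N:2]#[C:3]c1ncco1`, is an oxazole, a five-membered ring with one oxygen atom and one nitrogen atom. Its cyano group, with N2-C3 drawn as a triple bond, stands on the ring carbon between these two ring heteroatoms. The right-hand side holds one molecule, `CC(=O)[c:1]1[n:5][o:8][c:3](-c2ncco2)[n:2]1`, an oxadiazole whose five-membered ring runs through C1, N5, O8, C3 and N2 and carries no formal charge. Two bonds are new on the product side: C1-N2 forms between the nitrile oxide carbon and the cyano nitrogen, and O8-C3 forms between the nitrile oxide oxygen and the cyano carbon. In a drawing of the new ring with localised bonds, C1-N5 drops from a triple to a double bond, and N2-C3 drops from a triple to a double bond. No bond between the labelled atoms is gone outright. Both reaction energies are taken between the separate, relaxed molecules of the two sides, the reactant side's energy being taken off the product side's; in this class two molecules become one; the level is B3LYP-D3(BJ)/def2-SVP in the gas phase, for geometries and harmonic frequencies too; 298.15 K, every species an ideal gas at 1 atm. The electronic reaction energy of this step, -55.3 kcal/mol, becomes -37.9 kcal/mol in free energy: the correction amounts to +17.4 kcal/mol. By itself the entropy term is +14.8 kcal/mol: of two molecules' translation and rotation only one molecule's is left in the product; the rest of the correction, +2.6 kcal/mol, is zero-point energy and thermal enthalpy. Whatever the class, over 22,021 computed steps in which two molecules become one, the largest with 28 non-hydrogen atoms, the middle one of the corrections is +18.1 kcal/mol; four in five stay between +16.1 kcal/mol and +19.7 kcal/mol; where no class is known, add 18.1 kcal/mol to the electronic reaction energy and keep a margin of 2.0 kcal/mol. That margin comes from the classes counted, most of them cycloadditions, and does not hold for every class: many steps that join two molecules add only about 15 kcal/mol. In this one class 66 steps are counted: median correction +17.4 kcal/mol, four fifths of them between +16.2 kcal/mol and +18.4 kcal/mol; this step lies inside that range. Knowing the class sharpens the estimate: add 17.4 kcal/mol to the electronic reaction energy of a further step to reach the one in free energy, margin 1.2 kcal/mol, as far as that range reaches from the median; both margins are on the correction between the two kinds of energy, neither on the level's own error. The coarser rule, worked on this step, gives -37.2 kcal/mol where the calculation has -37.9 kcal/mol: 0.7 kcal/mol apart, inside the coarser rule's margin of 2.0 kcal/mol. With the class's median, -55.3 kcal/mol plus 17.4 kcal/mol, the estimate for this step, -37.9 kcal/mol, meets the computed value to the tenth; on this step the class's rule is the closer of the two.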